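Question: how does the three-membered ring of `C[N+:8]1(C)[CH-:7][C@@H:6]1C(O)O` open to `C[N:8](C)/[CH:7]=[CH:6]/C(O)O`, how high is the barrier, and where on the path does the transition state lie?

The forecaster thought at once of a small ring that carries separated formal charges. As drawn, the ring consists of N8, C7 and C6. N8 is a quaternary nitrogen with two methyl groups and a positive formal charge, C7 next to it carries the negative formal charge, and C6 bears the carbon with the two hydroxyl groups. In the product the ring is gone. N8-C6 breaks, C7-C6 rises to a double bond, and both formal charges have vanished from the drawing.

The forecaster reasoned that the electron pair on C7 would push toward C6 while the pair of the breaking bond would retreat onto nitrogen. It reasoned that the loss of the charges, the opening of the small ring and the new conjugation of the amine with the double bond should all pull in one direction. The step was therefore expected to release a great deal of energy. From that the forecaster inferred that the transition state would look like the reactant, that the breaking bond would need only a short stretch beyond its ring length, and that C6 would just start to flatten. The forecaster mistakenly took the electron pair on C7 to be already aligned for the push, though it points out of the ring plane in which the breaking bond lies, and so argued that the barrier should be small.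

Now the calculation, geometry before energy. It gives N8-C6 measuring 1.49 Å at the reactant end of the path and then N8-C6 measuring 1.88 Å at the transition state. The reacting atoms form a ring of three atoms at the saddle point, which has a single imaginary frequency of 545i cm-1. How far have the bonds changed there? For what comes next, the bond orders are of Wiberg's kind, in the IAO basis and the charges are IAO charges, at B3LYP-D3(BJ)/def2-SVP. The calculation gives a bond order of 0.53 for N8-C6 at the transition state, a bond order of 1.29 for C7-C6 and a bond order of 1.04 for N8-C7. As a share of the whole change, N8-C6 has made 46% of its change in bond order. As for the course of events, along the path the bonds change in one stage. The charges on the two ends of the breaking bond can be followed as well. The calculation finds a charge of 0.04 e on N8 at the reactant end of the path and a charge of -0.07 e on C6. At the saddle point it finds a charge of -0.02 e on N8 at the transition state and a charge of -0.07 e on C6.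

The energies come next, and energies are given in electronic energy at ωB97M-V/def2-TZVP//B3LYP-D3(BJ)/def2-SVP in the gas phase, unless something else is named, and a barrier is counted from the minimum at the reactant end of the path. For the whole step the calculation gives a reaction energy of -52.3 kcal/mol in electronic energy between the minima at the two ends of the path at ωB97M-V/def2-TZVP//B3LYP-D3(BJ)/def2-SVP in the gas phase. For the climb to the saddle point it gives a 24.0 kcal/mol barrier in electronic energy above the minimum at the reactant end of the path at ωB97M-V/def2-TZVP//B3LYP-D3(BJ)/def2-SVP in the gas phase.

The verdicts go guess by guess. On the length of the breaking bond: the blind forecast of 1.90 Å for N8-C6 at the transition state came out 0.02 Å too long, which counts as a hit. On the place of the saddle point along the path: the blind forecast that the transition state would be early does not hold: the transition state is central. On the height of the climb: the blind forecast of 7.0 kcal/mol for the barrier in electronic energy above the minimum at the reactant end of the path at ωB97M-V/def2-TZVP//B3LYP-D3(BJ)/def2-SVP in the gas phase came out 17.0 kcal/mol too low.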